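Question: how high is the barrier of this one step at each of the available levels, and how far does each value lie from that of the level on which the geometry was found?

Read from the drawn reaction, `[N-:9]=[N+:3]=[O:6].C=CC[CH:7]=[CH2:4]>>C=CC[C@@H:7]1[N:9]=[N:3][O:6][CH2:4]1`, C7 carries one hydrogen and a chain that ends in a second double bond, while C4 is a methylene end with hydrogens alone. On the other partner, N9 and O6 are the two ends of a three-atom chain with no further groups, and N3 stands between them with the positive formal charge, N9 having the negative one. Two bonds form, O6-C4 and N9-C7. C4-C7 drops to a single bond, and so does O6-N3. A ring of five atoms closes in the drawn product, and the second double bond of the side chain is drawn unchanged. The step drawn here, read from left to right, is a 1,3-dipolar cycloaddition of nitrous oxide to an alkene.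

The saddle point and the minima on both sides were optimised at B3LYP-D3(BJ)/def2-SVP, and every other level is a single point on those structures. What height does each level give this saddle point? And how far does each value stand from that of the geometry's own level? For the energies that now enter, unless something else is named, barriers are counted from the separated molecules and given in electronic energy, in the gas phase, at B3LYP-D3(BJ)/def2-SVP.

The reference value is a barrier of 23.6 kcal/mol at B3LYP-D3(BJ)/def2-SVP in the gas phase, in electronic energy, above the separated molecules. A single point with the same basis set brings a barrier of 23.9 kcal/mol at PBE0-D3(BJ)/def2-SVP//B3LYP-D3(BJ)/def2-SVP in the gas phase, in electronic energy, above the separated molecules. The next pair of levels shares one functional across two basis sets. With the first of them the calculation arrives at a barrier of 25.8 kcal/mol at M06-2X/6-31G(d)//B3LYP-D3(BJ)/def2-SVP in the gas phase, in electronic energy, above the separated molecules. With the second it arrives at a barrier of 28.0 kcal/mol at M06-2X/6-311+G(d,p)//B3LYP-D3(BJ)/def2-SVP in the gas phase, in electronic energy, above the separated molecules. The last pair shares one basis set across two functionals, and its first member brings a barrier of 31.2 kcal/mol at ωB97X-D/def2-TZVP//B3LYP-D3(BJ)/def2-SVP in the gas phase, in electronic energy, above the separated molecules. Its second member brings a barrier of 28.8 kcal/mol at ωB97M-V/def2-TZVP//B3LYP-D3(BJ)/def2-SVP in the gas phase, in electronic energy, above the separated molecules.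

Now the reaction energies, in the same order of levels. The step from the two molecules to the ring carries a -9.1 kcal/mol reaction energy at B3LYP-D3(BJ)/def2-SVP in the gas phase, in electronic energy, between the separate, relaxed molecules of the two sides. Next comes a -14.1 kcal/mol reaction energy at PBE0-D3(BJ)/def2-SVP//B3LYP-D3(BJ)/def2-SVP in the gas phase, in electronic energy, between the separate, relaxed molecules of the two sides. The pair with the shared functional has a -19.6 kcal/mol reaction energy at M06-2X/6-31G(d)//B3LYP-D3(BJ)/def2-SVP in the gas phase, in electronic energy, between the separate, relaxed molecules of the two sides. Its second member has a -14.8 kcal/mol reaction energy at M06-2X/6-311+G(d,p)//B3LYP-D3(BJ)/def2-SVP in the gas phase, in electronic energy, between the separate, relaxed molecules of the two sides. The pair with the shared basis set has a -9.3 kcal/mol reaction energy at ωB97X-D/def2-TZVP//B3LYP-D3(BJ)/def2-SVP in the gas phase, in electronic energy, between the separate, relaxed molecules of the two sides. Its second member has a -13.0 kcal/mol reaction energy at ωB97M-V/def2-TZVP//B3LYP-D3(BJ)/def2-SVP in the gas phase, in electronic energy, between the separate, relaxed molecules of the two sides.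

What remains is the distance of each barrier from the reference value. Beginning with the level that keeps the basis set, going from B3LYP-D3(BJ)/def2-SVP to PBE0-D3(BJ)/def2-SVP//B3LYP-D3(BJ)/def2-SVP, in electronic energy in the gas phase, moves the barrier, counted from the separated molecules, by 0.3 kcal/mol: the two values count as about the same. In the pair with the shared functional, going from B3LYP-D3(BJ)/def2-SVP to M06-2X/6-31G(d)//B3LYP-D3(BJ)/def2-SVP, in electronic energy in the gas phase, raises the barrier, counted from the separated molecules, by 2.2 kcal/mol. For its second member, going from B3LYP-D3(BJ)/def2-SVP to M06-2X/6-311+G(d,p)//B3LYP-D3(BJ)/def2-SVP, in electronic energy in the gas phase, raises the barrier, counted from the separated molecules, by 4.4 kcal/mol. In the pair with the shared basis set, going from B3LYP-D3(BJ)/def2-SVP to ωB97X-D/def2-TZVP//B3LYP-D3(BJ)/def2-SVP, in electronic energy in the gas phase, raises the barrier, counted from the separated molecules, by 7.6 kcal/mol. For its second member, going from B3LYP-D3(BJ)/def2-SVP to ωB97M-V/def2-TZVP//B3LYP-D3(BJ)/def2-SVP, in electronic energy in the gas phase, raises the barrier, counted from the separated molecules, by 5.2 kcal/mol.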